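In `[F:8][C:3][F:5].COc1ccccc1C(C)(C)[C:1]#[CH:4]>>COc1ccccc1C(C)(C)[C:1]1=[CH:4][C@:3]1([F:8])[F:5]` the bonds to be made are C3-C4 and C3-C1, and no bond has to be broken. Both new bonds end at C3, the carbon that carries F5 and F8. C4-C1 remains a bond on both sides of the arrow: it is triple in the alkyne and double in the product.

What does each reactant bring? The first is difluorocarbene, `F[C]F`, a neutral carbon with two bonds, both to fluorine. The second is `[CH:4]#[C:1]C(C)(C)c1ccccc1OC`, a terminal alkyne. C4 bears a hydrogen, and C1 bears a quaternary carbon. That carbon holds two methyl groups and a benzene ring, and the ring has a methoxy group on the position next to the point of attachment.

What does the product look like? The structure `COc1ccccc1C(C)(C)[C:1]1=[CH:4][C:3]1([F:8])[F:5]` has a three-membered ring of carbons. C3 holds four bonds in it, to F5, F8, C1 and C4. C1 and C4 are joined by the double bond, with the hydrogen on C4 and the quaternary carbon on C1.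

How does the count of bonds run at each carbon? C3 goes from two bonds to four. C1 has a triple bond and one single bond in the alkyne, and a double bond and two single bonds in the product. C4 has the same count, with its hydrogen as the first single bond.

Which parts take no share in the change? The methoxy group, the benzene ring and the two methyl groups appear unaltered on both sides. Every atom of the two reactants reappears in the product, so the step is an addition and nothing leaves.

How high is the barrier to this addition?

Each number in a solvent rests on single points at the gas-phase geometries, in electronic energy at B3LYP-D3(BJ)/def2-SVP, and is set against the gas phase; the barrier is counted from the complex of the two partners; up to 0.5 kcal/mol counts as about the same.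

The calculation finds a barrier of 8.0 kcal/mol in the gas phase.

The conductor-like model raises the barrier by 1.0 kcal/mol in acetonitrile and raises it by 0.5 kcal/mol in toluene: the second counts as about the same as in the gas phase.

SMD leaves the barrier unchanged to the tenth of a kcal/mol in acetonitrile and lowers it by 0.7 kcal/mol in toluene: the first counts as about the same as in the gas phase.

For toluene SMD leaves the barrier 1.2 kcal/mol below the conductor-like model's, the larger of the two gaps between the models.

Charges are IAO charges.

The labelled atoms are C3 with its F5 and F8, and the alkyne carbons C1 and C4; at them C3-C4 and C3-C1 form, and C4-C1 is triple in the reactant and double in the product.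

The labelled atoms bear about as much charge, whatever its sign, at the transition state as at the reactant end of the path.

Of every 100 steps computed alike whose labelled atoms bear about as much charge, signs aside, at the transition state, acetonitrile in the conductor-like model lowers the barrier in 46, leaves it about the same in 36 and raises it in 18: this step is one of the 18 with the higher barrier; in SMD acetonitrile leaves this step's barrier about the same.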